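Which bonds have to be made and broken in `[CH:8]#[N+:9][NH-:2].CS(=O)(=O)[C:5](C)=[CH2:6]>>CS(=O)(=O)[C@@:5]1(C)[CH:8]=[N:9][NH:2][CH2:6]1`? Two bonds form, C8-C5 and N2-C6. As drawn, from left to right, this step is a 1,3-dipolar cycloaddition of a nitrile imine to an alkene.

What becomes of the bonds already present? C5-C6 drops to a single bond. C8-N9 is drawn triple on the left and double on the right. N9-N2 is drawn single on both sides. Every atom of both molecules stays in the product, and none leaves.

Which molecule brings C8, N9 and N2? It is `[CH:8]#[N+:9][NH-:2]`, the nitrile imine, a chain of three heavy atoms. C8 bears one hydrogen and is joined to N9, which carries a formal positive charge. N2 carries a formal negative charge and one hydrogen. These two hydrogens are the only substituents on the chain.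

Which molecule brings C5 and C6? It is `[CH2:6]=[C:5](C)S(C)(=O)=O`, the alkene. C6 is a methylene end with two hydrogens. C5 carries a methyl group and a methylsulfonyl group, whose sulfur is joined directly to C5 and bears two oxygens and a methyl group of its own.

Which end goes to which? The carbon end of the chain, C8, joins the substituted alkene carbon, C5. The nitrogen end, N2, joins the methylene end, C6.

What is new in the product? `C[C@:5]1(S(C)(=O)=O)[CH:8]=[N:9][NH:2][CH2:6]1` holds a ring of five atoms, closed by the new bonds C8-C5 and N2-C6. C5 now bears four different groups, the methyl group, the methylsulfonyl group, C8 and C6, and is drawn with one configuration. The formal charges on N9 and N2 are gone.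

The geometries come from B3LYP-D3(BJ)/def2-SVP; the barriers, electronic energies in the gas phase, count from the complex of the two partners. A complex of the two molecules lies 10.5 kcal/mol below them at B3LYP-D3(BJ)/def2-SVP, and the saddle point 1.1 kcal/mol below them: counted from the separated molecules the barrier would be negative, so the barriers here count from the complex. One caution: in a basis of this size each partner borrows the other's basis functions once the two are close, which lowers the complex and the transition state by a few kcal/mol against the separated molecules (basis-set superposition).

The barrier of this step: 9.4 kcal/mol at B3LYP-D3(BJ)/def2-SVP; 10.1 kcal/mol at ωB97M-V/def2-TZVP; the move, +0.7 kcal/mol. That move has a median of +1.8 kcal/mol in its class (285 steps computed alike) and runs from +0.5 kcal/mol to +3.1 kcal/mol in eight of ten: this step lies inside that span. What to allow for on a next step of this class computed alike: 1.3 kcal/mol around the barrier at B3LYP-D3(BJ)/def2-SVP with the class's median added, as in eight of ten or more of these steps. On this step itself 9.4 kcal/mol with the median added gives 11.2 kcal/mol, 1.1 kcal/mol from the 10.1 kcal/mol at ωB97M-V/def2-TZVP: within that allowance; taken as it is, the barrier at B3LYP-D3(BJ)/def2-SVP misses that at ωB97M-V/def2-TZVP by 0.7 kcal/mol; this step is itself among the 285 steps counted.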